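Start at the ethyl group of `[c:5]1(-[c:3]2[c:7](c(c[o:9]2)C)[CH2:8]Br)[c:4](c2cccc(CC)c2c[cH:1]1)O[CH3:2]`, molecule A. That group sits on the outer ring of a naphthalene. Cross the ring fusion to the inner ring and you reach C5, which carries the whole furan as its one large branch. The furan also holds a methyl group, on the carbon next to C7, and the arm on C7 ends in bromine. The bond to watch is C5-C3, the link between naphthalene and furan.

Now start at the trifluoromethyl group of `FC(F)(c1ccc([CH2:14][c:16]2[c:13](-[c:10]3[cH:12]c(Br)cc[c:17]3[O:18]C)[c:15]([Br:11])c(=O)[nH]n2)cc1)F`, molecule B. Walk along its benzene ring to the methylene carbon C14, step on to C16 of a pyridazinone ring, and go one atom further to C13. From there C13-C10 leads out to a second benzene ring, which carries a methoxy group and a bromine.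

In each the step is the passage of two linked aromatic rings through a common plane. Around each axis the pattern repeats: a methoxy group on one ring, a methylene carbon on the other. The fourth place is where the two part ways, with a ring oxygen in molecule A and a carbon carrying bromine in molecule B. A neural network potential named OrbMol v2 yielded both energies and geometries. Begin with molecule A and ask what meets what on the way through.

Of the four atoms beside the axis of molecule A, C4 bears a methoxy group, C1 bears a hydrogen, C7 bears a methylene carbon and O9 is bare. At the transition state C4 of molecule A faces O9 and C1 faces C7. At the transition state the twist about C5-C3 of molecule A comes to 7°; it is about 50° in the form it leaves and about 55° in the form it reaches. The dihedral angle C4-C5-C3-C7 of molecule A measures 173° at the transition state. Where C4 of molecule A passes O9, the nearest approach is H2···O9 at 2.55 Å. On the edge where C1 of molecule A faces C7, the closest contact at the transition state is H1···H8 at 1.92 Å. The angle C4-C5-C3 of molecule A reads 124° at the transition state, against 122° in the form it leaves and 122° in the form it reaches. C5-C3 of molecule A stays at 1.47 Å throughout. Barriers count from the first minimum, as gas-phase electronic energy. The computation yields a barrier of 4.8 kcal/mol for molecule A. A single starting conformer stands behind each barrier. End minus start of molecule A comes to 0.5 kcal/mol, and the two count as level. The potential was built to copy ωB97M-V in def2-TZVPD.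

Turn next to molecule B and put the same question to its axis. Next to the axis of molecule B, C16 bears a methylene carbon, C15 bears a bromine, C17 bears a methoxy group and C12 bears a hydrogen. Going through the plane brings C17 of molecule B past C15 and C12 past C16. At the saddle point the twist of one ring against the other of molecule B comes to 6°; it is about 75° in the form it leaves and about 75° in the form it reaches. Where C17 of molecule B passes C15, the nearest approach is O18···Br11 at 2.79 Å. A turn about C16-C14 of molecule B comes with the motion. The passage through the plane costs a barrier of 35.8 kcal/mol for molecule B. Each molecule has one located saddle point here, and more may exist. The end of molecule B lies 1.1 kcal/mol above the start.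

From molecule A to molecule B the barrier goes up by 31.0 kcal/mol. The drawings also carry groups well away from the bond, such as the ethyl on the naphthalene and the trifluoromethyl on the benzyl arm. These molecules differ in more than the groups beside the axis.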